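`C[C:3]#[N+:6][CH2-:1].Fc1ccc([C:5]#[CH:8])cc1>>C[C:3]1=[N:6][CH2:1][CH:8]=[C:5]1c1ccc(F)cc1`

`C[C:3]#[N+:6][CH2-:1].CC[C:5]#[CH:8]>>CC[C:5]1=[CH:8][CH2:1][N:6]=[C:3]1C`

Each of the two reactions drawn here, read from left to right, is a 1,3-dipolar cycloaddition of a nitrile ylide to an alkyne.

The single change between the two structures is the group on C5 of the alkyne: the 4-fluorophenyl member carries there a benzene ring with fluorine on the carbon opposite the point of attachment, and the ethyl member carries a two-carbon chain. In both alkynes the other end, C8, bears one hydrogen. The partner is the same nitrile ylide in both members. Its chain of three heavy atoms runs from the methylene end C1 through N6 to C3, and C3 bears a methyl group. The drawing places a formal positive charge on N6 and a formal negative charge on C1. Two bonds form in each reaction, C3-C5 and C1-C8, and none is drawn as breaking. C5-C8 is drawn triple in the alkyne and double in the product. The varied group stands directly on C5, an atom of a new bond, and C8 is its neighbour. Each product is a five-membered ring with one nitrogen atom. In that ring C3 is doubly bonded to N6, N6 singly to the methylene carbon C1, C1 singly to C8, C8 doubly to C5, and C5 singly to C3.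

The geometries come from B3LYP-D3(BJ)/def2-SVP for both kinds of energy, the harmonic frequencies from the same level; the two barriers have the same kind of zero: the separated molecules; the level B3LYP-D3(BJ)/def2-SVP and the gas phase apply to every barrier here; two barriers that lie 1.0 kcal/mol or less apart count as too close to call; a free energy here means 298.15 K and an ideal gas at 1 atm for every molecule; two freely moving molecules have become one body at the saddle point, which trades translation and rotation for vibration, and the free energy counts this trade where the electronic energy does not.

The 4-fluorophenyl member's barrier stands at 4.5 kcal/mol and the ethyl member's at 6.4 kcal/mol in electronic energy: the 4-fluorophenyl member has the lower barrier, by 1.9 kcal/mol.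

In free energy the barrier is 15.2 kcal/mol for the 4-fluorophenyl member and 18.2 kcal/mol for the ethyl member: the 4-fluorophenyl member has the lower barrier, by 3.0 kcal/mol.

Going from electronic energy to free energy, the barrier of the 4-fluorophenyl member moves by +10.7 kcal/mol, that of the ethyl member by +11.8 kcal/mol; the gap, the ethyl member's barrier less the 4-fluorophenyl member's, goes from +1.9 kcal/mol to +3.0 kcal/mol: a move of 1.1 kcal/mol.

With 242 pairs of 245 reactions of this class counted, the median size of a barrier's move is 12.3 kcal/mol, that of a gap's move 0.5 kcal/mol; 1.0 kcal/mol or less is the move of eight gaps in ten; where the gap is called in electronic energy, in 167 pairs, the order holds in free energy in 147, turns in 1 and is too close to call in 19; this pair is among those counted.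

Turning to a further pair of the class, the estimate of the gap in free energy is the gap in electronic energy, to within 1.0 kcal/mol in eight cases of ten; against a gap's 0.5 kcal/mol, a barrier's own median move is 12.3 kcal/mol: twice as much or more; how true the harmonic treatment is lies outside these numbers.

This pair's gap moves by 1.1 kcal/mol, beyond the allowance of 1.0 kcal/mol; the order of the two holds, with the 4-fluorophenyl member the lower in electronic energy as in free energy.

How often such an estimate holds was counted on some computed cases of the class; for further cases it may hold less often.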